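Which groups sit on or next to the reacting atoms in `CC[N+:2](=[CH2:7])[O-:9].FC(F)(F)[C:5]#[CH:1]>>CC[N:2]1[CH2:7][C:5](C(F)(F)F)=[CH:1][O:9]1`?

The step drawn here, read from left to right, is a 1,3-dipolar cycloaddition of a nitrone to an alkyne.

The nitrone `CC[N+:2](=[CH2:7])[O-:9]` carries an ethyl group on N2, and N2 bears the formal positive charge. N2 is doubly bonded to C7, a methylene end with two hydrogens and no other substituent. N2 is also singly bonded to O9, which bears the formal negative charge. The alkyne `FC(F)(F)[C:5]#[CH:1]` has its triple bond between C1 and C5. C1 is the terminal carbon and bears one hydrogen. C5 bears the trifluoromethyl group, whose three fluorines stand on the carbon attached to C5.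

Which atoms of the one molecule meet which atoms of the other? Two bonds form. C7, the methylene end, joins C5, the carbon with the trifluoromethyl group, in the new bond C7-C5. O9 joins C1, the carbon with the hydrogen, in the new bond O9-C1. At the transition state the reacting atoms form a ring of five atoms: N2, C7, C5, C1 and O9.

What becomes of the bonds already present? C7-N2 drops to a single bond. C5-C1, a triple bond in the alkyne, drops to a double bond. N2-O9 is drawn as a single bond on both sides.

What is new in the product `CC[N:2]1[CH2:7][C:5](C(F)(F)F)=[CH:1][O:9]1`? It holds a drawn ring of five atoms, closed by C7-C5 and O9-C1, and neither N2 nor O9 now bears a formal charge.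

Barriers from the complex of the two partners, in electronic energy, in the gas phase, on geometries optimised at B3LYP-D3(BJ)/def2-SVP. From the separated molecules this step's barrier at B3LYP-D3(BJ)/def2-SVP reads 1.3 kcal/mol; they first bind to a complex 8.7 kcal/mol below them, and from that complex the barriers here are counted. The depth of the complex is no sharp number here: in a double-zeta basis close partners borrow each other's basis functions, and that lowers both the complex and the transition state by a few kcal/mol against the separated molecules.

+2.9 kcal/mol: by so much this step's barrier moves from B3LYP-D3(BJ)/def2-SVP, 10.0 kcal/mol, to ωB97M-V/def2-TZVP, 12.9 kcal/mol. Its class, 230 steps computed alike, has a median of +2.4 kcal/mol for that change, with eight of ten from +0.8 kcal/mol to +3.4 kcal/mol: this step lies inside that span. The barrier at B3LYP-D3(BJ)/def2-SVP with the class's median added came within 1.6 kcal/mol of the barrier at ωB97M-V/def2-TZVP in eight of ten or more of these steps: allow for as much on a next step of the class. On this step itself 10.0 kcal/mol with the median added gives 12.4 kcal/mol, 0.5 kcal/mol from the 12.9 kcal/mol at ωB97M-V/def2-TZVP: within that allowance; with nothing added the two barriers lie 2.9 kcal/mol apart; this step is one of the 230 steps counted.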